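The question is which bonds the step `C[CH:4]=[N+:7]=[N-:6].COB(OC)[C:8]#[CH:2]>>COB(OC)[C:8]1=[CH:2][C@H:4](C)[N:7]=[N:6]1` makes and breaks, and what barrier the step has. The step drawn here, read from left to right, is a 1,3-dipolar cycloaddition of a diazo compound to an alkyne. C4-C2, between the diazo carbon and the terminal alkyne carbon, and N6-C8, between the end nitrogen and the carbon that carries boron, have to be made. Of the bonds already present, C4-N7 drops to a single bond, and C2-C8, a triple bond in the alkyne, becomes a double bond; none is lost entirely. The diazo compound `C[CH:4]=[N+:7]=[N-:6]` has its formal positive charge on N7 and its formal negative charge on N6, and C4 bears a methyl group and one hydrogen. In the alkyne `COB(OC)[C:8]#[CH:2]`, C2 bears one hydrogen and C8 bears a boron atom with two methoxy groups. New in the product `COB(OC)[C:8]1=[CH:2][C@H:4](C)[N:7]=[N:6]1` is a five-membered ring of C8, C2, C4, N7 and N6. The formal charges are gone, C4 is now a stereocentre, and the ring's second double bond lies between N7 and N6.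

Counted from the complex of the two partners: electronic energies, gas phase, geometries from B3LYP-D3(BJ)/def2-SVP throughout. From M06-2X/def2-TZVP to ωB97M-V/def2-TZVP this step's barrier goes from 14.9 kcal/mol to 13.8 kcal/mol: by -1.1 kcal/mol. Among the 54 steps of its class computed alike the median move is -1.5 kcal/mol; between -2.1 kcal/mol and -1.1 kcal/mol lie eight of ten: this step lies at the upper edge of that span. The ωB97M-V/def2-TZVP barrier of a next step computed alike is estimated from its M06-2X/def2-TZVP barrier by adding the class's median, and 0.6 kcal/mol is the allowance: no fewer than eight of ten counted steps lay within the allowance. The bare distance between this step's two barriers is 1.1 kcal/mol; the sum with the median is 13.4 kcal/mol, 0.4 kcal/mol the distance left: within the allowance. This step is itself among the 54 steps counted.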